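`C[C:8]1=[CH:7][CH2:1][CH2:13][CH:5]=[C:11]1c1ccncc1.Cl[C:3]#[CH:12]`

H1-C12, H13-C3, H1-C1 and C13-H13 are the bonds that have to be made or broken in this reaction: `C[C:8]1=[CH:7][CH2:1][CH2:13][CH:5]=[C:11]1c1ccncc1.Cl[C:3]#[CH:12]>>C[c:8]1[cH:7][cH:1][cH:13][cH:5][c:11]1-c1ccncc1.Cl[CH:3]=[CH2:12]`. The step drawn here, read from left to right, is a transfer of two hydrogens from a cyclohexadiene to an alkyne, drawn as one step.

What are the two molecules on the left? `C[C:8]1=[CH:7][CH2:1][CH2:13][CH:5]=[C:11]1c1ccncc1` is a six-membered carbon ring with the double bonds C8-C7 and C5-C11, linked by the single bond C11-C8. C8 carries a methyl group, and C11 carries a pyridine ring through the ring carbon opposite its nitrogen. C1 and C13, the two saturated ring carbons, are bonded to each other; C1 is also bonded to C7, and C13 to C5. `[CH:12]#[C:3]Cl` is chloroacetylene, with C12-C3 as a triple bond.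

What stands on the right? `C[c:8]1[cH:7][cH:1][cH:13][cH:5][c:11]1-c1ccncc1` is a benzene ring that carries the methyl group and the pyridine ring on neighbouring carbons, C8 and C11. `[CH2:12]=[CH:3]Cl` is chloroethene, with C12-C3 drawn as a double bond.

Which bonds are new, and which are gone? Two bonds form, H1-C12 and H13-C3, and two break, H1-C1 and C13-H13: H1 passes from C1 to C12, and H13 passes from C13 to C3. C1-C13, C1-C7, C13-C5 and C11-C8, drawn single on the left, gain double-bond character in the benzene ring.

What else sits at the reacting atoms? On the left, C1 and C13 each bear one further hydrogen, C3 bears the chlorine, and C12 bears one hydrogen. On the right, C3 bears the chlorine and the former H13, and C12 bears the former H1 and a second hydrogen.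

Each reaction energy is taken between the separate, relaxed molecules of the two sides; the comparison is of electronic energies in the gas phase; both levels are run on one set of geometries, from B3LYP-D3(BJ)/def2-SVP. For this step the calculation gives a reaction energy of -60.5 kcal/mol at B3LYP-D3(BJ)/def2-SVP and of -59.8 kcal/mol at B3LYP-D3(BJ)/def2-TZVP: a shift of +0.7 kcal/mol. Among the 46 steps counted for this class, the shift has a median of +0.9 kcal/mol, eight of ten from +0.6 kcal/mol to +1.4 kcal/mol; this step, one of those counted, lies inside that span. As to a further step of the class, add 0.9 kcal/mol to its reaction energy at B3LYP-D3(BJ)/def2-SVP to estimate the one at B3LYP-D3(BJ)/def2-TZVP, usually to within 0.5 kcal/mol, as far as that span reaches from the median; the margin is on the shift between the two levels alone, not on how accurate either level is; 0.5 kcal/mol of margin on a median of 0.9 kcal/mol is more than half: what carries to a further step is the direction of the shift more than its size. Worked on this step, -60.5 kcal/mol plus 0.9 kcal/mol makes -59.6 kcal/mol; the value computed at B3LYP-D3(BJ)/def2-TZVP is -59.8 kcal/mol, a gap of 0.2 kcal/mol, inside the margin; without the median shift the two values lie 0.7 kcal/mol apart.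

How often such an estimate holds was counted on some computed cases of the class; for further cases it may hold less often.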